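Two bonds have to be made in `COC(=O)[C:8]#[N+:7][N-:4]C.CC[C:6](C)=[CH2:5]>>CC[C@:6]1(C)[C:8](C(=O)OC)=[N:7][N:4](C)[CH2:5]1`: C8-C6 and N4-C5. Nothing is drawn as broken outright: C6-C5 drops to a single bond, and C8-N7, drawn triple in the reactant, is drawn double in the product. C8 carries the ester group and N4 a methyl group. C6 carries a methyl and an ethyl group, and C5 is a methylene end. The formal charges on N7 and N4 are gone in the product, which has a five-membered ring of C6, C8, N7, N4 and C5.

The step drawn here, read from left to right, is a 1,3-dipolar cycloaddition of a nitrile imine to an alkene.

Where does the path over this step get its structures? The saddle point and the minima on both sides were optimised at B3LYP-D3(BJ)/def2-SVP, and at the saddle point the reacting atoms form a ring of five atoms. Every other level below is a single point on those geometries.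

How high is the barrier, and what is the reaction energy? What follows is electronic energy at B3LYP-D3(BJ)/def2-SVP in the gas phase, with each barrier counted from the separated molecules, wherever nothing else is named. The calculation finds a 5.1 kcal/mol barrier in electronic energy above the separated molecules at B3LYP-D3(BJ)/def2-SVP in the gas phase. For the two sides the result is a reaction energy of -68.0 kcal/mol in electronic energy between the separate, relaxed molecules of the two sides at B3LYP-D3(BJ)/def2-SVP in the gas phase.

What does the dispersion term contribute? Take it away and the level is B3LYP/def2-SVP. The saddle point comes out with a 13.6 kcal/mol barrier in electronic energy above the separated molecules at B3LYP/def2-SVP//B3LYP-D3(BJ)/def2-SVP in the gas phase. Between the two sides stands a reaction energy of -58.0 kcal/mol in electronic energy between the separate, relaxed molecules of the two sides at B3LYP/def2-SVP//B3LYP-D3(BJ)/def2-SVP in the gas phase. At B3LYP-D3(BJ)/def2-SVP, in electronic energy, the D3(BJ) dispersion term lowers the barrier, counted from the separated molecules, by 8.5 kcal/mol.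

Staying with the same basis set, what does PBE0-D3(BJ)/def2-SVP give? Single points on the saddle point and the minima yield a 5.4 kcal/mol barrier in electronic energy above the separated molecules at PBE0-D3(BJ)/def2-SVP//B3LYP-D3(BJ)/def2-SVP in the gas phase. The two sides are separated by a reaction energy of -77.1 kcal/mol in electronic energy between the separate, relaxed molecules of the two sides at PBE0-D3(BJ)/def2-SVP//B3LYP-D3(BJ)/def2-SVP in the gas phase. In electronic energy in the gas phase, the change from B3LYP-D3(BJ)/def2-SVP to PBE0-D3(BJ)/def2-SVP//B3LYP-D3(BJ)/def2-SVP moves the barrier, counted from the separated molecules, by 0.3 kcal/mol: the two values count as about the same.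

Now the basis set changes as well. What does M06-2X/def2-TZVP give? The step carries a 12.6 kcal/mol barrier in electronic energy above the separated molecules at M06-2X/def2-TZVP//B3LYP-D3(BJ)/def2-SVP in the gas phase. Its two sides are separated by a reaction energy of -67.7 kcal/mol in electronic energy between the separate, relaxed molecules of the two sides at M06-2X/def2-TZVP//B3LYP-D3(BJ)/def2-SVP in the gas phase. In electronic energy in the gas phase, the change from B3LYP-D3(BJ)/def2-SVP to M06-2X/def2-TZVP//B3LYP-D3(BJ)/def2-SVP raises the barrier, counted from the separated molecules, by 7.5 kcal/mol.

The next level, ωB97M-V/def2-TZVP, shares that basis set. What does it give for this saddle point? The computed value is a 10.4 kcal/mol barrier in electronic energy above the separated molecules at ωB97M-V/def2-TZVP//B3LYP-D3(BJ)/def2-SVP in the gas phase. For the two sides there is a reaction energy of -71.6 kcal/mol in electronic energy between the separate, relaxed molecules of the two sides at ωB97M-V/def2-TZVP//B3LYP-D3(BJ)/def2-SVP in the gas phase. In electronic energy in the gas phase, the change from B3LYP-D3(BJ)/def2-SVP to ωB97M-V/def2-TZVP//B3LYP-D3(BJ)/def2-SVP raises the barrier, counted from the separated molecules, by 5.3 kcal/mol.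

One level remains, with a basis set of its own: what does ωB97X-D/6-311+G(d,p) give? The saddle point stands at a 10.0 kcal/mol barrier in electronic energy above the separated molecules at ωB97X-D/6-311+G(d,p)//B3LYP-D3(BJ)/def2-SVP in the gas phase. The step as a whole has a reaction energy of -71.7 kcal/mol in electronic energy between the separate, relaxed molecules of the two sides at ωB97X-D/6-311+G(d,p)//B3LYP-D3(BJ)/def2-SVP in the gas phase. In electronic energy in the gas phase, the change from B3LYP-D3(BJ)/def2-SVP to ωB97X-D/6-311+G(d,p)//B3LYP-D3(BJ)/def2-SVP raises the barrier, counted from the separated molecules, by 4.9 kcal/mol.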